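`[CH:9]#[N+:3][O-:1].O=C1CC[CH:2]=[C:6]1Br`

Let me start with the drawing. One partner never changes: the nitrile oxide `[CH:9]#[N+:3][O-:1]`. Its C9 carries one hydrogen, N3 sits in the middle of the chain, and O1 stands at the end. The formal positive charge is on N3 and the formal negative charge is on O1. The other partner is always a five-membered ring ketone with one ring double bond, between C2 and C6. C2 carries a hydrogen and is joined to a ring methylene. C6 carries no hydrogen. It bears the group that varies, and it is joined directly to the ketone carbon. So the variation sits right on a reacting atom, one bond away from the carbonyl.

I write one case out in full, the bromo member: `[CH:9]#[N+:3][O-:1].O=C1CC[CH:2]=[C:6]1Br>>O=C1CC[C@H:2]2[O:1][N:3]=[CH:9][C@@:6]12Br`. All four members do the same thing. C9-C6 forms. O1-C2 forms. C6-C2 drops to a single bond, and N3-C9 drops from a triple to a double bond. At the transition state the reacting atoms form a ring of five atoms: C9, N3, O1, C2 and C6. In the drawn product a new five-membered ring shares C2 and C6 with the old ring. C6 ends up bonded to C9, C2, the ketone carbon and the group.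

Now I sort the partners by the atom that ties the group to C6. Bromine itself stands there in `O=C1CC[CH:2]=[C:6]1Br`. Oxygen stands there in the methoxy partner, `CO[C:6]1=[CH:2]CCC1=O`. Carbon stands there twice. In the methoxycarbonyl partner, `COC(=O)[C:6]1=[CH:2]CCC1=O`, that carbon bears two oxygens, and it makes a second carbonyl next to C6. In the methyl partner, `CC1=CCCC1=O`, that carbon bears only hydrogens.

What should the group do? From the structures one would expect the group on C6 to set the barrier through the electron demand of the double bond. The forecaster reasoned that the nitrile oxide would mainly donate electron density into the empty orbital of the alkene. It reasoned that anything pulling density out of the double bond should lower the barrier, and that anything pushing density in should raise it. The forecaster judged that the ester group would be a second withdrawing group on the same double bond, and it expected that alkene to be the poorest in electrons of the set. The forecaster expected that the methoxycarbonyl member would have the lowest barrier. Bromine was thought to withdraw inductively and to donate only weakly, so the bromo member should come next. The forecaster thought that methyl would be a weak donor, and that the methyl member would come third. The methoxy group should be a strong donor directly on the alkene, and the forecaster expected that the methoxy member would have the highest barrier.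

Time to commit to energies. Barriers are counted from the separated molecules; unless something else is named they are given in electronic energy, in the gas phase, at ωB97M-V/def2-TZVP//B3LYP-D3(BJ)/def2-SVP. How high is each climb? On the height of the four climbs, the blind forecast that the barriers would rise in the order the methoxycarbonyl member, the bromo member, the methyl member and the methoxy member holds as far as the calculation tells them apart: in rising order of the barrier in electronic energy above the separated molecules at ωB97M-V/def2-TZVP//B3LYP-D3(BJ)/def2-SVP in the gas phase: the methoxycarbonyl member, 11.3 kcal/mol; the bromo member, 14.2 kcal/mol, and the methyl member, 14.7 kcal/mol, about the same; the methoxy member, 18.4 kcal/mol. I note the spread as well: the four members cover a range of 7.1 kcal/mol between the lowest and the highest value of the barrier in electronic energy above the separated molecules at ωB97M-V/def2-TZVP//B3LYP-D3(BJ)/def2-SVP in the gas phase in the series.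

Now I step past the saddle point and look at the far side of the reaction, at the products. In rising order of the reaction energy in electronic energy between the separate, relaxed molecules of the two sides at ωB97M-V/def2-TZVP//B3LYP-D3(BJ)/def2-SVP in the gas phase: the methoxycarbonyl member, -46.0 kcal/mol; the bromo member, -44.0 kcal/mol, and the methyl member, -43.8 kcal/mol, about the same; the methoxy member, -39.6 kcal/mol. Does the reaction energy go along with the barrier here?

Among the four members, in every pair that differs in both, the lower barrier in electronic energy above the separated molecules at ωB97M-V/def2-TZVP//B3LYP-D3(BJ)/def2-SVP in the gas phase goes with the lower reaction energy between the separate, relaxed molecules of the two sides.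

Now to the transition state itself. I begin with the new bond at C6, in all four structures at once. In rising order of the length of C9-C6 at the transition state: the bromo member, 2.17 Å, and the methyl member, 2.18 Å, and the methoxycarbonyl member, 2.20 Å, about the same; the methoxy member, 2.24 Å.

That is one bond only. I want both forming bonds now, each as a share of its whole change. Bond orders are Wiberg bond orders in the IAO basis, at B3LYP-D3(BJ)/def2-SVP. I begin with the bromine case. C9-C6 stands at 31% of its change in bond order at the transition state of the bromo member, and O1-C2 stands at 29% of its change in bond order. C9-C6 and O1-C2 are about equally far along at the transition state of the bromo member.

Same question for the ring with oxygen on C6. C9-C6 stands at 30% of its change in bond order at the transition state of the methoxy member, and O1-C2 stands at 31% of its change in bond order. O1-C2 and C9-C6 are about equally far along at the transition state of the methoxy member.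

Now the ring that bears the ester group. C9-C6 stands at 28% of its change in bond order at the transition state of the methoxycarbonyl member, and O1-C2 stands at 30% of its change in bond order. At the transition state of the methoxycarbonyl member, O1-C2 and C9-C6 are about equally far along.

Then the methyl case, where I simply set the two values down. C9-C6 stands at 30% of its change in bond order at the transition state of the methyl member, and O1-C2 stands at 27% of its change in bond order.

I also want one number per member for how evenly the two bonds change. The calculation has a synchronicity of 0.97 at the transition state of the bromo member and a synchronicity of 0.97 at the transition state of the methoxy member. Beside these I put a synchronicity of 0.97 at the transition state of the methoxycarbonyl member and a synchronicity of 0.94 at the transition state of the methyl member.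

Where on the path do these saddle points stand? The transition state is early in all four members.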